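`COC(OC)[C@:3]1(C)[CH2:4][N:5]1[N:1]=O`

Two bonds have to be broken, C3-N5 and C4-N5, the two bonds that tie N5 into the ring. The reaction as drawn is `COC(OC)[C@:3]1(C)[CH2:4][N:5]1[N:1]=O>>COC(OC)[C:3](C)=[CH2:4].O=[N+:1]=[N-:5]`. The step drawn here, read from left to right, is a cheletropic loss of nitrous oxide from an N-nitrosoaziridine.

The reactant holds a three-membered ring of two carbons and one nitrogen. C3 carries a methyl group and a dimethoxymethyl group. C4 is a methylene end, with two hydrogens and no other group. N5 carries the nitroso group through N5-N1, and N1 holds the oxygen by a double bond. Across the arrow the ring is gone. C3-C4 rises to a double bond in the product that keeps both methoxy groups, and N5-N1 rises to a double bond in nitrous oxide, where N5 stands at the end of a chain of three atoms. The drawing marks C3 as a stereocentre in the reactant; in the product it has three neighbours, the methyl carbon, the dimethoxymethyl carbon and C4. The two breaking bonds share N5 and differ at their carbon ends: C3 is the substituted carbon, C4 the methylene carbon. The drawing leaves open how the two bonds divide their change along the path, how high the path climbs and where its saddle point stands.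

To follow the bonds, note that the bond orders are of Wiberg's kind, in the IAO basis and the charges are IAO charges. Do C3-N5 and C4-N5 change together or one after the other? Along the path C4-N5 lags behind C3-N5. In the calculation, C3-N5 reaches half of its change at 48% of the stretch of the path in which the bonds change, and C4-N5 reaches half of its change at 70% of that stretch. The path has a single stage.

For the energies, energies are given in electronic energy at B3LYP-D3(BJ)/def2-SVP in the gas phase, unless something else is named, and a barrier is counted from the minimum at the reactant end of the path. Where does the transition state lie? The transition state comes at 51% of the stretch of the path in which the bonds change. How far have the bond changes come at that point? Judged by how far the bond changes have come at the transition state, 37% on average (under 40% early, over 60% late), the transition state is early; the per cent of the stretch says where it lies on the way, which is another measure. Which of the two bonds has come further there? At the transition state, C4-N5 is less advanced than C3-N5.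

The bonds to look at next are C3-N5 and C4-N5. At 50% of the stretch of the path in which the bonds change the electronic energy at B3LYP-D3(BJ)/def2-SVP in the gas phase is 22.3 kcal/mol above the minimum at the reactant end of the path, with C3-N5 at 2.00 Å (bond order 0.43), C4-N5 at 1.56 Å (0.79). How high is the barrier? The calculation finds a barrier in electronic energy above the minimum at the reactant end of the path at B3LYP-D3(BJ)/def2-SVP in the gas phase that comes to 22.2 kcal/mol. Beside it stands a barrier in electronic energy above the minimum at the reactant end of the path at ωB97M-V/def2-TZVP//B3LYP-D3(BJ)/def2-SVP in the gas phase that comes to 26.0 kcal/mol.

The atom to look at now is N5, with its bonds to C3 and C4. At 100% of the stretch of the path in which the bonds change the electronic energy at B3LYP-D3(BJ)/def2-SVP in the gas phase is 3.9 kcal/mol below the minimum at the reactant end of the path, with C3-N5 at 2.59 Å (bond order 0.02), C4-N5 at 2.27 Å (0.08). At 100% of that stretch the path is not yet at its end: the energy there lies 22.8 kcal/mol above the minimum at the product end of the path. The step has a -26.7 kcal/mol reaction energy in electronic energy between the minima at the two ends of the path at B3LYP-D3(BJ)/def2-SVP in the gas phase.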